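In `CCO[C@H:4]([CH2:7][CH:5]=[CH2:8])[CH:2]=[CH2:3]>>CCO/[CH:4]=[CH:2]\[CH2:3][CH2:8][CH:5]=[CH2:7]`, an ethoxy group sits on C4; beyond it, the six reacting carbons bear only hydrogen and one another. As drawn, from left to right, this step is a Cope rearrangement. The reactant is an open-chain ether: C4 carries the ethoxy group, one hydrogen, a vinyl group built from C2 and C3, and an allyl group built from C7, C5 and C8. C4 is the one stereocentre of the reactant as drawn. Read along the chain, the six carbons run C3, C2, C4, C7, C5, C8, with a double bond at each end, so the reactant is a diene whose two double bonds are kept apart by C4 and C7. C3 and C8 are the two terminal methylene carbons, C2 and C5 each carry one hydrogen, and C7 is the methylene carbon between C4 and C5. C4 is bonded directly to the alkene carbon C2 and lies one carbon away from the alkene carbon C5.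

Between the two structures, C8-C3 forms and joins the two methylene ends. C7-C4 breaks, and this is the bond that links the carbon bearing the ethoxy group to the allyl group. One carbon-carbon bond thus forms and one breaks. C5-C7 rises to a double bond, and C8-C5 drops to a single bond. C4-C2 rises to a double bond, and C2-C3 drops to a single bond. No bond of the ethoxy group changes, so in the product this group sits directly on a double-bond carbon, and the product is an enol ether. That double bond, between C4 and C2, is drawn with the ethoxy group and C3 on the same side. C4 now carries one hydrogen, and the product as drawn has no stereocentre. The other end of the product is a new vinyl group made of C5 and C7, and the methylene carbons C3 and C8 link it to C2. The six carbons now run C4, C2, C3, C8, C5, C7, and neither drawn molecule holds a ring. At the saddle point, the reacting atoms form a ring of six atoms in a chair.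

At B3LYP-D3(BJ)/def2-SVP in the gas phase: electronic energies, counted from the minimum at the reactant end of the path; a bond's progress is the share made of its change in Wiberg bond order between the path's two ends. 30.9 kcal/mol is the barrier, -4.6 kcal/mol the reaction energy. The saddle point has C8-C3 at 2.18 Å (bond order 0.41) and C7-C4 at 2.13 Å (bond order 0.43). 48%: so far, on the mean, the two forming and breaking bonds have come at the saddle point; over 509 steps of the class, computed alike, the median is 49%, and the middle eight tenths run from 47% to 53%: this step lies at the lower edge of that span, within a point of its end. Cut in two at their median reaction energy, -2.0 kcal/mol, these steps part so: the half with the lower reaction energies has its saddle points at a median of 48%, the other half at 50%: in this class the bonds have come less far at the saddle points of the steps with the lower reaction energies; this step is of the half with the lower reaction energies. Beside two other classes computed alike, from the most downhill on, each with its median reaction energy and the median of how far the bonds have come at its saddle points: 166 steps of the kind a 1,3-dipolar cycloaddition of a nitrile ylide to an alkene: -61.9 kcal/mol, 23%; 90 steps of the kind a Wolff rearrangement: -23.2 kcal/mol, 40%; this step's own class, 509 steps: -2.0 kcal/mol, 49%. In this step's class the bonds have come within 4 points of the class's median in eight of ten or more of the steps: so much to allow for on a next step of the class; less far the lower that next step's reaction energy. At the more reliable ωB97M-V/def2-TZVP the median reaction energy for the 1,3-dipolar cycloaddition of a nitrile ylide to an alkene would be about -70 kcal/mol in place of -61.9 kcal/mol. At ωB97M-V/def2-TZVP the median reaction energy for the Wolff rearrangement would be about -33 kcal/mol in place of -23.2 kcal/mol.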